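Begin with the drawing, and with what the drawing alone can tell: `CC(C)(O)[C@H](c1ccccc1)n1ncc([c:9]1)N(C(c1n[nH]c2c1ccc(-c1c[nH]nc1)c2)=O)C[CH:4]=[CH2:1]>>c1c(cn[nH]1)-c1ccc2c(n[nH]c2c1)C(=O)N1c2cnn([c:9]2[C@H:4](C1)[CH2:1])[C@H](C(C)(C)O)c1ccccc1`. C9 is a ring carbon of a pyrazole and carries the unpaired electron. One neighbour of C9 is the ring nitrogen, which bears a carbon with a phenyl group and a tertiary alcohol; the other neighbour is the ring carbon that bears the amide nitrogen. C4 belongs to the allyl group on that same amide nitrogen: it holds one hydrogen, a double bond to the terminal C1 and a single bond to the methylene group attached to nitrogen. The carbonyl of the amide is joined to an indazole, which bears a second pyrazole ring.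

What has to change? C4-C9 forms and C1-C4 falls to a single bond, and as drawn nothing breaks. In the product the unpaired electron sits on C1, a methylene carbon attached to C4. The drawing shows an attack of an aryl radical on an allyl group that closes a five-membered ring.

The drawing gives no distances. How close do C4 and C9 come at the transition state, and what has become of C1-C4 there? The computed structure has C4-C9 of length 2.22 Å at the transition state, beside C1-C4 at 1.36 Å in the transition state. The double bond in the reactant shows C1-C4 at 1.32 Å at the path's start. The product shows a C1-C4 distance of 1.48 Å at the path's product end, with C4-C9 at 1.51 Å at the product end.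

Geometry says nothing on cost, and two questions remain: how high does the barrier lie, and where does the step finish? The origin of both energies and geometries is OrbMol v2, a neural network potential. Throughout, barriers count from the reactant-side minimum, as gas-phase electronic energy. The step has a 5.1 kcal/mol barrier. As a whole it comes with a reaction energy that comes to -27.2 kcal/mol from the first minimum to the last. The path began from a single initial conformer. The potential mimics ωB97M-V/def2-TZVPD.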